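Notes to self on the swap of two groups between neighbouring carbons. The forecaster's first thought on seeing `CC(CNN)ON` and `CC(CON)NN` was that the aminooxy group and the hydrazinyl group would trade places in a single event. Written with labels the step is `C[CH:3]([O:1]N)[CH2:4][NH:9]N>>C[CH:3]([NH:9]N)[CH2:4][O:1]N`. Read off the drawing: O1 sits on C3, the carbon that also carries the methyl group, and N9 sits on the methylene carbon C4. C3-O1 breaks and C4-N9 breaks. C3-N9 forms and C4-O1 forms. The reacting atoms C3, C4, O1 and N9 make a ring of four atoms at the transition state.

Now the forecast. The forecaster pictured O1 and N9 both bridging the two carbons. It reasoned that nothing in the skeleton would help, since it saw no conjugation, no charge and, mistakenly, no neighbouring lone pair that could support a cation-like carbon; N9, on the carbon next to C3, has such a lone pair. The methyl group on C3 was thought to offer only mild support. The forecaster argued that two single bonds would have to be paid for while their replacements were only partly made, so the barrier should lie beyond ordinary thermal reach. The forecaster judged the two groups to bind carbon with similar strength, so neither side of the reaction should be strongly favoured. From that balance the forecaster inferred that the transition state would be central. C3-O1 and C3-N9 were expected to be stretched to roughly the same degree, and the forecaster thought that the nitrogen distance would be slightly the longer of the two, since carbon-nitrogen bonds were assumed to be a little longer by nature.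

Now the calculation, geometry to begin with. At the reactant end the optimised structure has C3-O1 at 1.43 Å at the reactant end of the path, and the saddle point has C3-O1 at 2.36 Å at the transition state. On that oxygen distance: the forecast of 2.00 Å for C3-O1 is 0.36 Å shorter than the calculated value. The nitrogen contact to the same carbon comes out with C3-N9 at 1.76 Å, on its way to C3-N9 at 1.47 Å at the product end of the path. The blind forecast of 2.05 Å for C3-N9 at the transition state is 0.29 Å longer than the calculated value. For completeness, the other two contacts are C4-O1 at 2.15 Å and C4-N9 at 1.69 Å.

Next question: how far has each bond come? A convention for my own later reading: by bond order is meant the Wiberg bond order in the IAO basis, by charge the IAO charge, at B3LYP-D3(BJ)/def2-SVP. For the two bonds at C3, C3-O1 stands at 87% of its change in bond order at the transition state, and C3-N9 stands at 58% of its change in bond order. For the two bonds at C4, C4-N9 stands at 37% of its change in bond order, and C4-O1 stands at 20% of its change in bond order. Averaged, the four forming and breaking bonds have made 50% of their change in bond order on average. As to where the saddle point lies, the blind forecast that the transition state would be central holds: the saddle point is central.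

Finally the energy. Convention: the level is ωB97M-V/def2-TZVP//B3LYP-D3(BJ)/def2-SVP in the gas phase and the energies are given in electronic energy, unless something else is named; a barrier is counted from the minimum at the reactant end of the path. The ends of the path are separated by a 1.9 kcal/mol reaction energy in electronic energy between the minima at the two ends of the path at ωB97M-V/def2-TZVP//B3LYP-D3(BJ)/def2-SVP in the gas phase. The climb to the four-membered saddle point is a barrier of 86.0 kcal/mol in electronic energy above the minimum at the reactant end of the path at ωB97M-V/def2-TZVP//B3LYP-D3(BJ)/def2-SVP in the gas phase. The blind forecast of 58.0 kcal/mol for the barrier in electronic energy above the minimum at the reactant end of the path at ωB97M-V/def2-TZVP//B3LYP-D3(BJ)/def2-SVP in the gas phase lies 28.0 kcal/mol under the calculated value.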